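Here is the step: `C/[N:3]=[C:6](\C)[O:8][C:4](=O)c1cccnc1>>C[N:3]([C:6](C)=[O:8])[C:4](=O)c1cccnc1`. Which bonds have to be made and which broken? N3-C4 has to form, and O8-C4 has to break. The step drawn here, read from left to right, is a Mumm rearrangement.

What are you looking at on the left? One molecule, with its four reacting atoms in a chain: N3, C6, O8 and C4. N3 carries a methyl group and is joined to C6 by a double bond. C6 carries another methyl group and is joined to O8 by a single bond. O8 links C6 to C4. And C4? It is a carbonyl carbon: it has its own doubly bonded oxygen, which bears no label, and it is attached to a pyridine ring. Where on that ring? The ring is six-membered, it holds one nitrogen, and a single ring carbon stands between that nitrogen and the carbon bearing C4. Neither the ring nor the bond that joins it to C4 is among the bonds that change.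

How many bonds form, and how many break? One of each, the pair you have already met, so C4 passes from O8 to N3. The other two bonds change their order: C6-O8 rises to a double bond, and C6-N3 drops to a single bond. What is new on the right? N3 now bears three carbon groups, namely the methyl group, C6 and C4, and C6 carries O8 as a carbonyl oxygen beside its methyl group, so the product is an imide, with two carbonyl carbons on one nitrogen.

Geometries from B3LYP-D3(BJ)/def2-SVP; on them electronic energies in the gas phase, barriers from the reactant at its lowest located minimum. 20.9 kcal/mol at B3LYP-D3(BJ)/def2-SVP, 22.2 kcal/mol at ωB97M-V/def2-TZVP: this step's barrier moves by +1.3 kcal/mol between the two. The 52 steps of its class computed alike show +1.9 kcal/mol in the median for that change, eight of ten between +0.8 kcal/mol and +2.8 kcal/mol: this step lies inside that span. What to allow for on a next step of this class computed alike: 1.1 kcal/mol around the barrier at B3LYP-D3(BJ)/def2-SVP with the class's median added, as in eight of ten or more of these steps. On this step itself 20.9 kcal/mol with the median added gives 22.8 kcal/mol, 0.6 kcal/mol from the 22.2 kcal/mol at ωB97M-V/def2-TZVP: within that allowance; without the median added the miss is 1.3 kcal/mol; this step is itself among the 52 steps counted.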